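`N#C/[CH:2]=[CH:5]/[CH:9]=[CH2:7].C/[CH:4]=[CH:8]/[N+](=O)[O-]`

Six carbon atoms make up the ring of reacting atoms at the saddle point: C2, C5, C9 and C7 from the diene `C=C/C=C/C#N`, and C4 and C8 from its partner `C/C=C/[N+](=O)[O-]`. Written with labels, the step is `N#C/[CH:2]=[CH:5]/[CH:9]=[CH2:7].C/[CH:4]=[CH:8]/[N+](=O)[O-]>>C[C@H:4]1[C@H:2](C#N)[CH:5]=[CH:9][CH2:7][C@@H:8]1[N+](=O)[O-]`. In the diene, C2 bears the cyano group and C7 is the methylene end. In the nitroalkene, C4 bears the methyl group and C8 the nitro group. Two bonds form: C7-C8 is a new bond, and C2-C4 is a new bond. Within the diene, C7-C9 drops to a single bond, C5-C2 drops to a single bond, and C9-C5 rises to a double bond. In the nitroalkene, C8-C4 drops to a single bond. The product `C[C@H]1[C@H](C#N)C=CC[C@@H]1[N+](=O)[O-]` is a cyclohexene in which the methyl-bearing carbon stands between the carbon with the cyano group and the carbon with the nitro group. The saddle point located for this step is the endo one.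

The structures say which bonds change; they do not say what the step costs. How high is the barrier, and how does the value depend on the level at which the energy is evaluated? The saddle point and the minima on both sides were optimised at B3LYP-D3(BJ)/def2-SVP, and every other level discussed is a single point on those geometries. A word on convention comes before any energy: what follows is electronic energy at B3LYP-D3(BJ)/def2-SVP in the gas phase wherever nothing else is named, with each barrier counted from the separated molecules.

At the level of the geometries themselves, the calculation finds a barrier in electronic energy above the separated molecules at B3LYP-D3(BJ)/def2-SVP in the gas phase that comes to 11.8 kcal/mol. The accompanying energy balance is a reaction energy of -41.3 kcal/mol in electronic energy between the separate, relaxed molecules of the two sides at B3LYP-D3(BJ)/def2-SVP in the gas phase.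

What does the same basis set give when the level is the one named next? The single points yield a barrier in electronic energy above the separated molecules at B3LYP/def2-SVP//B3LYP-D3(BJ)/def2-SVP in the gas phase that comes to 23.4 kcal/mol. Set against the level of the geometries, in electronic energy in the gas phase, the change from B3LYP-D3(BJ)/def2-SVP to B3LYP/def2-SVP//B3LYP-D3(BJ)/def2-SVP raises the barrier, counted from the separated molecules, by 11.6 kcal/mol. For the two sides of the equation the computed result is a reaction energy of -31.6 kcal/mol in electronic energy between the separate, relaxed molecules of the two sides at B3LYP/def2-SVP//B3LYP-D3(BJ)/def2-SVP in the gas phase.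

The next level in the series differs from that of the geometries in its basis set. Here the step has a barrier in electronic energy above the separated molecules at B3LYP-D3(BJ)/def2-TZVP//B3LYP-D3(BJ)/def2-SVP in the gas phase that comes to 16.4 kcal/mol. As for the difference, in electronic energy in the gas phase, the change from B3LYP-D3(BJ)/def2-SVP to B3LYP-D3(BJ)/def2-TZVP//B3LYP-D3(BJ)/def2-SVP raises the barrier, counted from the separated molecules, by 4.6 kcal/mol. The product side is described by a reaction energy of -33.8 kcal/mol in electronic energy between the separate, relaxed molecules of the two sides at B3LYP-D3(BJ)/def2-TZVP//B3LYP-D3(BJ)/def2-SVP in the gas phase.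

One level remains, and it differs from that of the geometries in both parts of its name. It assigns to the step a barrier in electronic energy above the separated molecules at M06-2X/def2-TZVP//B3LYP-D3(BJ)/def2-SVP in the gas phase that comes to 17.1 kcal/mol. It also returns a reaction energy of -42.8 kcal/mol in electronic energy between the separate, relaxed molecules of the two sides at M06-2X/def2-TZVP//B3LYP-D3(BJ)/def2-SVP in the gas phase. For the barrier, in electronic energy in the gas phase, the change from B3LYP-D3(BJ)/def2-SVP to M06-2X/def2-TZVP//B3LYP-D3(BJ)/def2-SVP raises the barrier, counted from the separated molecules, by 5.3 kcal/mol.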